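`[c:8]1([c:4]([c:3](ccc1)[F:1])-[c:6]1[c:2]2nccc(-c3ccc(cc3F)F)c2cc[n+:7]1[O-:5])F`

C6-C4 is the moving bond in `[c:8]1([c:4]([c:3](ccc1)[F:1])-[c:6]1[c:2]2nccc(-c3ccc(cc3F)F)c2cc[n+:7]1[O-:5])F`, compound P. C6 belongs to a fused pair of nitrogen-containing aromatic rings, and C4 belongs to a benzene ring that carries fluorines. The step, each time, is a turn about the bond linking two aromatic rings, through the flat form. All of the molecules here are treated in the same way, and each is followed from its starting form through the turn to its end form. The geometries and energies stem from OrbMol v2, a neural network potential. Next to the axis of compound P, C2 belongs to a fused ring, N7 bears an N-oxide oxygen, C3 bears a fluorine and C8 bears a fluorine. A further fluorinated benzene ring hangs on the fused system, at a position remote from the moving bond.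

In `Fc1[c:10](F)[c:12]([c:9]([F:11])c2c1cc(s2)C(c1ccccc1)=O)-[n:16]1[c:13]2c(ccc[cH:15]2)n[cH:14]1`, compound Q, the moving bond is N16-C12. N16 is a ring nitrogen of a benzimidazole, and C12 lies on the benzene ring of a benzothiophene whose thiophene ring carries a benzoyl group. Next to the axis of compound Q, C10 bears a fluorine, C9 bears a fluorine, C13 belongs to a fused ring and C14 bears a hydrogen.

The last case is `[cH:23]1[n:17](-[c:22]2[c:19](F)ccc[c:21]2[F:20])[c:24]2c(ccc([cH:18]2)N2C[C@H](C)NCC2)c(=O)c1C(O)=O`, compound R, where N17-C22 turns. N17 is the ring nitrogen of a quinolone that carries a carboxylic acid and a methylpiperazine ring, and C22 lies on a fluorinated benzene ring. Around N17-C22 of compound R, C24 belongs to a fused ring, C23 bears a hydrogen, C19 bears a fluorine and C21 bears a fluorine.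

How do the barriers of these turns rank? The answer starts from the atoms that must pass each other, taken molecule by molecule. The potential imitates ωB97M-V/def2-TZVPD. Compound P comes first, with its oxygen on N7 and its fluorine F1 on C3. At the saddle point N7 of compound P faces C3 and C2 faces C8. The angle between the two ring planes of compound P goes from about 65° before the turn to 5° in the transition structure and to about 65° after the turn. At the saddle point, where N7 of compound P meets C3, O5···F1 is down to 2.35 Å. The zero is the starting minimum, with gas-phase electronic energy. The turn takes a climb of 32.9 kcal/mol to the saddle point for compound P. Each barrier comes from one starting conformer only. End minus start of compound P comes to 0.1 kcal/mol, and the two count as level.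

Compound Q comes next, with H15 on the benzene carbon bonded to C13 and F11 on C9. Going through the plane brings C13 of compound Q past C9 and C14 past C10. At the saddle point the angle between the two ring planes of compound Q comes to 0°; it is about 60° before the turn and about 60° after the turn. At the transition state, where C13 of compound Q meets C9, H15···F11 is down to 1.93 Å. Its path runs over a saddle point 13.5 kcal/mol above the start for compound Q. End minus start of compound Q comes to 0.0 kcal/mol, and the two count as level.

Compound R ends the series, with H18 on the ring carbon bonded to C24 and F20 on C21. Going through the plane brings C24 of compound R past C21 and C23 past C19. The angle between the two ring planes of compound R moves from about 75° through 12° at the saddle point to about 80°. At the transition state, where C24 of compound R meets C21, H18···F20 is down to 2.21 Å. This turn meets a barrier of 25.1 kcal/mol for compound R. End minus start of compound R comes to 0.1 kcal/mol, and the two count as level. A single transition state was located in each molecule, and others may exist. Setting the values side by side answers the ranking question. Ranked by rising barrier: compound Q, compound R, compound P. Each compound carries its own ring systems and its own neighbours at the moving bond. These are different molecules, so a gap in barrier need not come from the axis alone.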